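Which bonds have to be made and broken on the way through `O=[C:6]=[C:7](c1ccoc1)/[CH:9]=[CH:8]\[CH:3]=[CH2:1]>>O=[C:6]1[CH2:1][CH:3]=[CH:8][CH:9]=[C:7]1c1ccoc1`?

C6-C1 has to be made, and it is the one new bond. As drawn, from left to right, this step is a six-electron ring closure of a dienylketene to a cyclohexa-2,4-dienone.

Start with the reactant, `[CH2:1]=[CH:3]/[CH:8]=[CH:9]\[C:7](=[C:6]=O)c1ccoc1`. One end of it is a ketene: C6 carries the oxygen by a double bond and is joined to C7 by another double bond. C7 has two other substituents. One is a furan ring, attached through a ring carbon that has no bond to the ring oxygen. The other is the chain C9, C8, C3, C1, a diene whose double bonds are C9-C8 and C3-C1. C6 and C7 bear no hydrogen, C9, C8 and C3 bear one hydrogen each, and C1 is a methylene end with two. The C9-C8 double bond is drawn cis, with C7 and C3 on the same side of it.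

Now walk along the six carbons from C6 to C1, where every bond changes its order. C6-C7 drops to a single bond. C7-C9 rises to a double bond. C9-C8 drops to a single bond. C8-C3 rises to a double bond. C3-C1 drops to a single bond. Nothing breaks outright, and no hydrogen moves from one carbon to another.

What is new in the product, `O=[C:6]1[CH2:1][CH:3]=[CH:8][CH:9]=[C:7]1c1ccoc1`, is a six-membered carbon ring that holds C6 as its ketone carbon and C1 as a methylene group, with the furan ring still on C7.

Barriers from the reactant at its lowest located minimum, in electronic energy, in the gas phase, on geometries optimised at B3LYP-D3(BJ)/def2-SVP. Between B3LYP-D3(BJ)/def2-SVP and ωB97M-V/def2-TZVP this step's barrier moves by +2.9 kcal/mol: from 9.1 kcal/mol to 12.0 kcal/mol. For that change the class's median is +2.7 kcal/mol over 66 steps computed alike; eight of ten lie between +2.2 kcal/mol and +3.2 kcal/mol; this step lies inside that span. In eight of ten or more of these steps the class's median, added to the barrier at B3LYP-D3(BJ)/def2-SVP, gave the barrier at ωB97M-V/def2-TZVP to within 0.5 kcal/mol: on a next step of the class computed alike allow for that much. This step's own sum, 11.8 kcal/mol, misses its barrier at ωB97M-V/def2-TZVP by 0.2 kcal/mol: within the allowance; without the median added the miss is 2.9 kcal/mol; this step is one of the 66 steps counted.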